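`[Au+:2]<-1(<-[C:7]2N(C(C)C)C=CN2C(C)C)<-[C:6](C)#[C:5]1c1cccc(c1[NH2:4])OCC[O:1]c1ccc(-n2cccc2)cc1`

The organic partner is an aryl alkyne, with the aryl ring on C5 and a methyl group on C6, held side-on on Au2 through C5 and C6: `[Au+:2]<-1(<-[C:7]2N(C(C)C)C=CN2C(C)C)<-[C:6](C)#[C:5]1c1cccc(c1[NH2:4])OCC[O:1]c1ccc(-n2cccc2)cc1>>[Au:2](<-[C:7]1N(C(C)C)C=CN1C(C)C)[C:5]1c2cccc(c2[NH2+:4][C:6]=1C)OCC[O:1]c1ccc(cc1)-n1cccc1`. The ligands on Au2 at the start include a diisopropyl imidazolylidene carbene. What happens here is the attack of an ortho heteroatom on an aryl alkyne bound to gold. The amine N4 sits ortho to the alkyne on that ring, and the next ring carbon carries an ether chain running through O1 to a second arene that bears a pyrrole. The source of both energies and geometries is OrbMol v2, a neural network potential. As the drawing has it, C6-N4 forms, and Au2-C6 breaks. This is one step of the cycle, from a complex taken as already formed. The complex is a singly charged cation, taken without a counterion.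

The forecaster had the drawing, the kind of step, the method and a note on the starting form, and no number. The forecaster took the carbene for a strong donor that made the cationic gold somewhat softer, while the alkyne stayed clearly activated and the isopropyl groups mattered little. The tether, it reasoned, steered N4 onto C6 in an endo closure, with gold slipping toward C5 as the alkyne unit bent. It judged that N4 already lay near, which asked for little reorganisation, yet it reasoned that the lone pair of N4 had to twist out of the ring plane (mistaking the direction, as an aniline lone pair already points out of that plane and must twist into it) and that the forming ring strained the attack angle. The forecaster judged that the methyl group hindered the attack a little but helped to carry positive charge, and it expected a modest barrier from all this. In the product it saw a full sigma bond from gold to C5, with the charge held on an ammonium nitrogen, a cost in the gas phase partly repaid by the new bonds and by a hydrogen bond from H4 to the ether oxygen. It settled on a fair exothermicity and on a saddle early to central, with gold already largely slipped from C6.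

Now the calculation, and take the attack first. C6-N4 is 2.32 Å at the saddle point and 1.51 Å in the product form. The forecast of 2.03 Å for C6-N4 at the saddle point ended up 0.29 Å too short. Then the departure. Au2-C6 passes from 2.24 Å through 2.68 Å at the transition state to 3.05 Å. On Au2-C6 in the transition state the forecaster said 2.75 Å, which is 0.07 Å too long. The metal and the alkyne come next. Au2-C5 is 2.27 Å in the reactant form, 2.09 Å in the transition structure and 2.05 Å in the product form, and C5-C6 runs from 1.23 Å in the reactant form to 1.26 Å in the transition structure and to 1.34 Å in the product form. In the reactant form the angle Au2-C5-C6 is 73°, at the transition state 104°, in the product form 127°, and the angle C7-Au2-C5 passes from 178° at the saddle point to 179° in the product form. Last comes the contact the forecaster counted on. The distance H4···O1 goes from 2.9 Å through 2.2 Å at the saddle point to 2.0 Å.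

On to the energies. OrbMol v2 imitates ωB97M-V/def2-TZVPD, and a small network taught at that level on like steps corrected its electronic energies. The electronic energies hold no zero-point energy. The scale is gas-phase electronic energy, from the starting minimum. The step climbs over a barrier of 12.0 kcal/mol. The barrier rests on a single initial conformer. The forecast of 11.0 kcal/mol for the barrier came out 1.0 kcal/mol too low. The end lies 11.1 kcal/mol below the start. The forecast of -9.0 kcal/mol for end minus start proved 2.1 kcal/mol too high. The product form faces a return barrier of 23.1 kcal/mol.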